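Start with what the drawing tells you: `O=c1o[cH:3][cH:6][c:1](-c2ccccc2)[cH:8]1.[CH:2]#[CH:7]>>O=C1O[C@@H:3]2[CH:6]=[C:1](c3ccccc3)[C@H:8]1[CH:2]=[CH:7]2`. The six-membered ring `O=c1o[cH:3][cH:6][c:1](-c2ccccc2)[cH:8]1` holds a lactone: the ring oxygen sits on C3, the carbonyl carbon sits on C8, and the phenyl group sits on C1, right beside C8. Two bonds form, C8-C2 and C3-C7, and C1-C6 rises to a double bond, while C1-C8 and C3-C6 drop to single bonds and C2-C7 drops from a triple to a double bond. Now the change. With bare acetylene you have the hydrogen member; the hydroxymethyl member uses the alkyne `OC[C:2]#[CH:7]`. Where is the new group? It stands on C2, in place of a hydrogen, and C2 is an atom that gains a bond, the one that joins C8. C7 keeps its hydrogen.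

What would you guess with only these structures in hand? The forecaster reasoned that the lactone carbonyl would leave the ring electron-poor and that a more electron-rich alkyne should help. The hydroxymethyl group should be a weak donor, able to help only a little. Its hydroxyl might also lean toward the lactone carbonyl oxygen for a weak attraction. The forecaster expected a small cost against this, with the group sitting near the phenyl group. The forecaster concluded that the help would outweigh that cost and that the hydroxymethyl member would have the lower barrier, and it guessed a figure for the gap.

The level is ωB97M-V/def2-TZVP//B3LYP-D3(BJ)/def2-SVP in the gas phase and the energies are given in electronic energy, unless something else is named; a barrier is counted from the separated molecules. Which way does the change go? The blind forecast that the hydroxymethyl member would have the lower barrier holds: the barrier in electronic energy above the separated molecules at ωB97M-V/def2-TZVP//B3LYP-D3(BJ)/def2-SVP in the gas phase for the hydroxymethyl member, 21.0 kcal/mol, is lower than that for the hydrogen member, 23.1 kcal/mol. How far apart do the two barriers lie? The barrier in electronic energy above the separated molecules at ωB97M-V/def2-TZVP//B3LYP-D3(BJ)/def2-SVP in the gas phase of the hydroxymethyl member lies 2.1 kcal/mol below that of the hydrogen member. The blind forecast of 1.5 kcal/mol for the gap by which the hydroxymethyl member would lie below the other, both barriers taken in electronic energy above the separated molecules at ωB97M-V/def2-TZVP//B3LYP-D3(BJ)/def2-SVP in the gas phase, came out 0.6 kcal/mol too small, which counts as a hit.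

Now open each transition state. The charges are IAO charges and the bond orders are of Wiberg's kind, in the IAO basis, at B3LYP-D3(BJ)/def2-SVP. The transition state is early in both members. You ask about C8-C2 next, the bond that reaches the carbon carrying the group, and then about C3-C7 at the other end of the alkyne. C3-C7 and C8-C2 are about equally far along at the transition state of the hydrogen member. Set the two members side by side: the two members are about the same in the share of its change in bond order that C8-C2 has made, the share of its change in bond order that C3-C7 has made, the charge on C8 and the charge on C3, all at the transition state.

What differs, then? Look at the two alkyne carbons. C2 carries the group, and the charge on C2 at the transition state of the hydrogen member, -0.18 e, is more negative than that at the transition state of the hydroxymethyl member, -0.03 e. At the other end of the alkyne sits C7, and the charge on C7 at the transition state of the hydrogen member, -0.20 e, is more positive than that at the transition state of the hydroxymethyl member, -0.23 e.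

Where does the step end? The reaction energy in electronic energy between the separate, relaxed molecules of the two sides at ωB97M-V/def2-TZVP//B3LYP-D3(BJ)/def2-SVP in the gas phase for the hydrogen member, -40.1 kcal/mol, is higher than that for the hydroxymethyl member, -42.6 kcal/mol. What about the method that gave the geometries? The barrier in electronic energy above the separated molecules at B3LYP-D3(BJ)/def2-SVP in the gas phase for the hydroxymethyl member, 16.9 kcal/mol, is lower than that for the hydrogen member, 18.9 kcal/mol.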